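The drawing `c1(c(F)cc(C(N(c2[c:6]c(ncn2)CC)C[CH:7]=[CH2:3])=O)cc1)-c1nc([C@H]2CN(C(C3(C)COC3)=O)CCC2)n2ccnc(c12)N>>CCc1ncnc2N(C[C@@H:7]([c:6]21)[CH2:3])C(c1cc(c(-c2c3c(N)nccn3c(n2)[C@@H]2CCCN(C(C3(C)COC3)=O)C2)cc1)F)=O` places an unpaired electron on C6, a carbon of the pyrimidine ring. One neighbour of C6 in that ring bears the ethyl group, and the other bears the amide nitrogen. That nitrogen also carries the aroyl group and the allyl group, whose inner alkene carbon is C7 and whose terminal carbon is C3. The drawing shows a closure of a five-membered ring by an aryl radical at an allyl group. C7-C6 forms, and C3-C7 drops to a single bond, which places the unpaired electron on C3 in the product as drawn.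

The forecaster reasoned that the aryl radical should be very reactive because its orbital has substantial s character. The forecaster argued that a weak alkene pi bond would be traded for a strong bond at C6. The forecaster expected an early transition state with a long forming bond. The forecaster thought that the tether would add some cost because the forming ring would have to bring C7 to a suitable attack angle. A loss of amide conjugation could add further cost.

The saddle point shows C7-C6 at 2.26 Å in the transition structure and C3-C7 measuring 1.35 Å in the transition structure. The forecast of 2.31 Å for C7-C6 came out 0.05 Å too long. The reactant has a C3-C7 separation of 1.33 Å at the reactant end. The product has C7-C6 measuring 1.52 Å in the path's last minimum and C3-C7 measuring 1.48 Å in the path's last minimum.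

For the climb itself, energies are gas-phase electronic energy, measured from the minimum at the start of the path. The origin of the energies and geometries is OrbMol v2, a neural network potential. The step has a barrier of 1.9 kcal/mol. The blind guess of 5.5 kcal/mol for the barrier was 3.6 kcal/mol too high. The calculation places the step at a reaction energy of -34.1 kcal/mol, between the path's two minima. The path was traced from a single initial conformer. The potential was trained to match ωB97M-V in def2-TZVPD.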